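How high is the barrier of this step, and what does its saddle point look like: `CC(C)=[C:1](N)[CH:7](N)[C-:8]=[NH2+:3]>>CC(C)=[C:1](N)/[C:8]([NH2:3])=[CH:7]/N`?

On seeing these two structures, the forecaster thought of a migration: C1 with its double bond would slide one position along the chain. Before we follow that thought, read the drawing with me. C8 carries the formal negative charge and a double bond to N3, which carries the formal positive charge. C7 holds an amino group and one hydrogen. C1 holds an amino group and a double bond to the carbon with the two methyl groups. In the step, C1-C7 breaks and C1-C8 forms. C8-C7 rises to a double bond and C8-N3 drops to a single bond, and the drawn product has no formal charges left.

Now back to the forecaster's reasoning. The forecaster pictured a bridged passage in which C1 would be bound to C7 and C8 at once. It reasoned that the amino group on C7 would ease the departure of C1. The forecaster argued that the product should be strongly favoured because it would lose its charge separation and gain conjugation. The forecaster expected an early transition state. The breaking bond should be only modestly stretched, and the forming bond should still be long. The forecaster expected C1 to lean toward C7, so that C1-C8 would be the longer of the two distances. It reasoned that the barrier would come from the bridged shape, since C1 should give up some conjugation before the new bond was well formed.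

Now let us see what the calculation says, taking the distances one at a time. Start with the bond that is lost. The optimised structures give C1-C7 measuring 1.53 Å at the reactant end of the path and C1-C7 measuring 1.78 Å at the transition state. The forecast of 1.90 Å for C1-C7 is 0.12 Å longer than the calculated value and counts as a hit.

The new bond comes next. For this bond the calculation has C1-C8 measuring 1.77 Å. Concerning this distance, the forecast of 2.12 Å for C1-C8 is 0.35 Å longer than the calculated value. Beside that stands C1-C8 measuring 1.48 Å at the product end of the path. C1-C8 at the transition state, 1.77 Å, and C1-C7, 1.78 Å, are about the same.

The next thing to ask is how far each bond has come. For the bonding itself, the bond orders are of Wiberg's kind, in the IAO basis and the charges are IAO charges, at B3LYP-D3(BJ)/def2-SVP. The two bonds at C1 carry the values C1-C8 with a bond order of 0.55 at the transition state and C1-C7 with a bond order of 0.55. Around C8 the calculation has C8-N3 with a bond order of 1.25 and C8-C7 with a bond order of 1.24. Expressed as progress, C1-C8 has covered 51% of the way to its product bond order, and C1-C7 has covered 42% of the way to its product bond order. The two forming and breaking bonds have made 47% of their change in bond order on average, with a synchronicity of 0.91 at the transition state. Along the path the bonds change in one stage. Turning to the overall character of the step, the blind forecast that the transition state would be early does not hold: this is a central transition state.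

Charges are worth a look too, atom by atom. C8 carries a charge of -0.18 e on C8 at the reactant end of the path and a charge of -0.18 e on C8 at the transition state. For C1 the calculation has a charge of 0.10 e on C1 at the reactant end of the path and a charge of 0.10 e on C1 at the transition state. C7 shows a charge of -0.03 e on C7 at the reactant end of the path and a charge of 0.02 e on C7 at the transition state.

That leaves the energy of the step, the first half of your question. The level is ωB97M-V/def2-TZVP//B3LYP-D3(BJ)/def2-SVP in the gas phase and the energies are given in electronic energy, unless something else is named; a barrier is counted from the minimum at the reactant end of the path. For the overall change the calculation has a reaction energy of -35.4 kcal/mol in electronic energy between the minima at the two ends of the path at ωB97M-V/def2-TZVP//B3LYP-D3(BJ)/def2-SVP in the gas phase. The climb to the saddle point is the remaining matter. On the geometries optimised at B3LYP-D3(BJ)/def2-SVP, the saddle point's and those of the minima on both sides, the barrier in electronic energy above the minimum at the reactant end of the path in the gas phase comes to 25.1 kcal/mol at B3LYP-D3(BJ)/def2-SVP, 26.0 kcal/mol at M06-2X/def2-TZVP and 27.9 kcal/mol at ωB97M-V/def2-TZVP. The blind forecast of 18.0 kcal/mol for the barrier in electronic energy above the minimum at the reactant end of the path at ωB97M-V/def2-TZVP//B3LYP-D3(BJ)/def2-SVP in the gas phase lies 9.9 kcal/mol under the calculated value.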